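What could the forecaster see, and what was hidden from it? It saw the two drawn structures, the reactant `C[C:3](C)([CH:6]=[C:5]=O)[CH2:2]N` and the product `C[C:3](C)=[CH:6][C:5](=O)[CH2:2]N`, together with the bonds that change. It saw no energy, no length and no bond order from any calculation.

What do the drawings alone say? In the reactant C3 bears two methyl groups, the aminomethyl carbon C2 and the ketene carbon C6. C2-C3 breaks and C2-C5 forms. C3-C6 rises to a double bond and C5-C6 drops to a single bond. The reacting atoms C2, C3, C6 and C5 make up a ring of four atoms at the saddle point.

How high would the climb be? The forecaster reasoned that a shift of an alkyl group over three atoms is normally costly. It reasoned that the migrating carbon has to bridge both ends with one orbital. Two features of the reactant were expected to ease this. The forecaster pictured an empty orbital on C5 aimed at the migrating group, so that the new bond could begin without twisting the frame. It thought that C2 would take on cationic character between its two partners, and that the lone pair on nitrogen would stabilise it. The barrier was therefore expected to come out below that of a plain alkyl shift.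

Where would the migrating carbon stand? The forecaster expected both partial bonds to be long and alike in length. It expected the breaking bond to be slightly the shorter one, because it thought that a release of energy would pull the structure toward the reactant side. The forecaster guessed a central transition state.

What has to be known before any of this can be weighed? The geometry comes first. The calculation gives lengths of 2.32 Å for C2-C3 and 2.00 Å for C2-C5 at the transition state. A second question is what those lengths mean for the bonding, and a convention is needed for that: charges are IAO charges and bond orders are Wiberg bond orders in the IAO basis, at B3LYP-D3(BJ)/def2-SVP on the data set's geometries. The saddle point then shows a bond order of 0.28 for C2-C3 at the transition state and a bond order of 0.47 for C2-C5. On how far each has come: C2-C3 has made 72% of its change in bond order, and C2-C5 has made 49% of its change in bond order. Over both, on average the two forming and breaking bonds stand at 60% of their change in bond order. The other two ring bonds show a bond order of 1.50 for C5-C6 and a bond order of 1.18 for C3-C6. And the charge on the migrating carbon? The calculation gives a charge of -0.26 e on C2, beside a charge of 0.36 e on C5 and a charge of 0.20 e on C3. By these charges, the guess that C2 would take on cationic character does not hold.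

Now the energies, and with them a convention: unless something else is named, an energy here is an electronic energy at B3LYP-D3/TZVP in the gas phase, and a barrier is counted from the reactant as the data set optimised it on its own. The saddle point and the energies, at B3LYP-D3/TZVP, come from the RGD1 data set, which assigned the saddle point to this reaction with a trained classifier and reports no path followed from it at a DFT level; ours, on the data set's geometries, are the bond orders and charges, at B3LYP-D3(BJ)/def2-SVP. The data set lists this step in the opposite direction: the side told here as the reactant is the one that it lists as the product, and the barrier told here is counted from the data set's own energies of the saddle point and of that side. How high is the saddle point? The calculation gives a barrier of 73.8 kcal/mol in electronic energy at B3LYP-D3/TZVP in the gas phase (above the reactant as the data set optimised it on its own). What lies on the other side? The calculation gives a reaction energy of -8.8 kcal/mol in electronic energy at B3LYP-D3/TZVP in the gas phase (between the molecules of the two sides, each as the data set optimised it on its own). For the way back it gives a reverse barrier in electronic energy at B3LYP-D3/TZVP in the gas phase (above the product as the data set optimised it on its own) that comes to 82.6 kcal/mol.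

What remains is to go through the items one by one. On the breaking bond: the blind forecast of 2.10 Å for C2-C3 at the transition state was 0.22 Å too short. On the forming bond: the forecast of 2.20 Å for C2-C5 was 0.20 Å too long. On the look of the saddle point: the blind forecast that the transition state would be central does not hold: the transition state is late. On the height of the climb: the blind forecast of 32.0 kcal/mol for the barrier in electronic energy at B3LYP-D3/TZVP in the gas phase (above the reactant as the data set optimised it on its own) was 41.8 kcal/mol too low.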